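`C[C@]1(c2ccc(F)cc2)C[C@@H:1]2[C:3](=O)[O:4][C@H:5]1[CH:2]=[CH:9]2>>O=[C:3]=[O:4].C[C@]1(c2ccc(F)cc2)C[CH:1]=[CH:9][CH:2]=[CH:5]1`

`CC1(C)C[C@H:1]2[C:3](=O)[O:4][C@@H:5]1[CH:2]=[CH:9]2>>O=[C:3]=[O:4].CC1(C)C[CH:1]=[CH:9][CH:2]=[CH:5]1`

One class holds both reactions shown: taken from left to right as drawn, either one is a retro-Diels-Alder loss of carbon dioxide from the bicyclic adduct of a 2-pyrone and an alkene.

The 4-fluorophenyl member and the methyl member share one frame. On the left-hand side of each stands a single bicyclic molecule with C1 and C5 as its bridgehead carbons. Three bridges join those two atoms. The ester bridge runs through C3, which carries the carbonyl oxygen, and O4. The alkene bridge runs through C9 and C2. The third bridge is made of two carbons without labels: a methylene attached to C1 and a quaternary carbon attached to C5.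

On the right-hand side of each stand two molecules, carbon dioxide and a cyclohexadiene. The carbon dioxide is made of C3, O4 and the carbonyl oxygen. The cyclohexadiene ring holds C1, C9, C2 and C5, closed by the two unlabelled carbons. Two bonds break: C1-C3 and C5-O4. O4-C3 rises to a double bond. C1-C9 and C2-C5 each rise to a double bond, and C9-C2 drops to a single bond.

The one group that changes sits on the unlabelled carbon bonded to C5: a 4-fluorophenyl group in the 4-fluorophenyl member, a methyl group in the methyl member, each beside a second methyl group on that carbon. On both sides of each reaction, the carbon bearing it is bonded to C5 and linked to C1 through the methylene. The group therefore stands next to an atom whose bonds change, on none of the labelled atoms.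

The four reaction energies are electronic energies, computed at B3LYP-D3(BJ)/def2-SVP; either member's reaction energy is a difference between the separate, relaxed molecules of the two sides: right-hand side less left-hand side; a difference of 1.0 kcal/mol or less is too close to call; above that, the lower reaction energy is the more negative or less positive one; in the solvent model no structure is relaxed again: reactants and products stand as optimised in the gas phase.

The 4-fluorophenyl member's reaction energy in the gas phase amounts to -4.2 kcal/mol, the methyl member's to -3.0 kcal/mol; the 4-fluorophenyl member's reaction energy is the lower of the two, by 1.2 kcal/mol.

The reaction energies in a conductor-like polarizable continuum model of acetonitrile are -0.2 kcal/mol (the 4-fluorophenyl member) and 0.6 kcal/mol (the methyl member): too close to call, the difference being 0.8 kcal/mol.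

On paper, the methyl member's reaction forwards and the 4-fluorophenyl member's backwards add up to an exchange, whose energy is the methyl member's reaction energy less the 4-fluorophenyl member's.

From the gas phase to the conductor-like model of acetonitrile, +4.0 kcal/mol is the shift of the 4-fluorophenyl member's reaction energy and +3.6 kcal/mol that of the methyl member's: the difference goes from +1.2 kcal/mol to +0.8 kcal/mol, a change of 0.4 kcal/mol.

Within the class (107 counted pairs from 109 reactions), a pair's difference changes by a median of 0.5 kcal/mol, against 3.6 kcal/mol for a reaction energy alone, both as sizes; in eight pairs out of ten the change is 0.9 kcal/mol or less; a lower member can be named in the gas phase in 50 pairs: in the conductor-like model of acetonitrile the same member is lower in 41, the other in none, and the call is too close in 9; the pairs counted for the class include this pair.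

In the case of one more pair from this class, no correction is applied: the difference in the gas phase is taken over in the conductor-like model of acetonitrile, and eight times out of ten that misses by 0.9 kcal/mol or less; the lower member stays the lower in 41 of 50 pairs that can be ranked; for a single reaction energy the median shift is 3.6 kcal/mol: at least twice a difference's 0.5 kcal/mol; the 0.9 kcal/mol reflects how the differences scatter, not how accurate the continuum model is.

Carried over unchanged, this pair's difference would be off by 0.4 kcal/mol, within the 0.9 kcal/mol allowed; and a ranking is possible in the gas phase (the 4-fluorophenyl member lower) but not in the conductor-like model of acetonitrile.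

How often such an estimate holds was counted on some computed cases of the class; for further cases it may hold less often.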